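`Cl[C:2]#[N+:4][O-:7].COC(=O)[C:10]1=[CH:9]C(=O)C=CC1=O`

Start with what the drawings guarantee. The dipole `Cl[C:2]#[N+:4][O-:7]` carries a chlorine on its carbon C2, with N4 beside it and O7 at the end of the chain. The quinone `COC(=O)C1=CC(=O)C=CC1=O` is a six-membered ring with two ring carbonyls and two carbon-carbon double bonds. The ester group sits on C10, which is also bonded to a ring carbonyl. Its partner C9 bears a hydrogen and stands next to the other ring carbonyl. The second double bond, labelled in `COC(=O)C1=CC(=O)[CH:6]=[CH:5]C1=O`, joins C5 and C6, and each of these carbons bears only a hydrogen and stands next to a ring carbonyl. The first double bond is labelled in `COC(=O)[C:10]1=[CH:9]C(=O)C=CC1=O`.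

What has to be known next is which atoms can join. Two bonds form on each path, one from C2 and one from O7. Path 4 forms C2-C5 and O7-C6. Path 1 forms C2-C10 and O7-C9. Path 3 forms C2-C6 and O7-C5. Path 2 forms C2-C9 and O7-C10. On paths 4 and 3, C5-C6 drops to a single bond. On paths 1 and 2, C9-C10 drops to a single bond. On every path, C2-N4 drops from a triple to a double bond. At each transition state the reacting atoms form a ring of five atoms.

What could be argued from the drawings alone? The forecaster reasoned that the ester group would make C9 the most electrophilic carbon of the quinone. The forecaster expected that C2 would seek that carbon and that the small O7 would close onto C10. The forecaster expected that path 2 would have the lowest barrier. The forecaster judged that path 1 would have the highest barrier because C2 would be driven onto the carbon bearing the ester group. The forecaster expected that paths 3 and 4 would fall between these two. The forecaster thought that C5 would be slightly more electrophilic than C6 and that path 4 would have the slightly lower barrier of that pair.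

Barriers are counted from the separated molecules; unless something else is named they are given in electronic energy, in the gas phase, at ωB97M-V/def2-TZVP//B3LYP-D3(BJ)/def2-SVP. Concerning the barriers, the blind forecast that the barriers would rise in the order path 2, path 4, path 3 and path 1 holds as far as the calculation tells them apart: in rising order of the barrier in electronic energy above the separated molecules at ωB97M-V/def2-TZVP//B3LYP-D3(BJ)/def2-SVP in the gas phase: path 2, 4.1 kcal/mol; path 4, 5.2 kcal/mol, and path 1, 5.4 kcal/mol, and path 3, 5.5 kcal/mol, about the same.

Where do the four saddle points stand on their paths? The bond orders are of Wiberg's kind, in the IAO basis and the charges are IAO charges, at B3LYP-D3(BJ)/def2-SVP. The transition state is early in all four paths. How far have the new bonds come? C2-C5 has made 27% of its change in bond order at the transition state of path 4, and O7-C6 has made 21% of its change in bond order. On path 1, C2-C10 has made 25% of its change in bond order at the transition state of path 1, and O7-C9 has made 26% of its change in bond order. On path 3, C2-C6 has made 26% of its change in bond order at the transition state of path 3, and O7-C5 has made 21% of its change in bond order. On path 2, C2-C9 has made 28% of its change in bond order at the transition state of path 2, and O7-C10 has made 17% of its change in bond order.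

Which charges sit on the quinone carbons at these points? Path 4 shows -0.18 e on C5 at the transition state of path 4 and -0.14 e on C6. Path 1 shows -0.11 e on C10 at the transition state of path 1 and -0.10 e on C9. Path 3 shows -0.19 e on C6 at the transition state of path 3 and -0.13 e on C5. Path 2 shows -0.16 e on C9 at the transition state of path 2 and -0.06 e on C10.

What can be claimed about the competition, and with what gap? Path 2 is favoured over path 4, of the paths computed, and the barrier in electronic energy above the separated molecules at ωB97M-V/def2-TZVP//B3LYP-D3(BJ)/def2-SVP in the gas phase of path 4 lies 1.1 kcal/mol above that of path 2. The other two gaps deserve the same check. The barrier in electronic energy above the separated molecules at ωB97M-V/def2-TZVP//B3LYP-D3(BJ)/def2-SVP in the gas phase of path 1 lies 1.3 kcal/mol above that of path 2. Likewise, the barrier in electronic energy above the separated molecules at ωB97M-V/def2-TZVP//B3LYP-D3(BJ)/def2-SVP in the gas phase of path 2 lies 1.4 kcal/mol below that of path 3.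

Do the products separate the paths? In rising order of the reaction energy in electronic energy between the separate, relaxed molecules of the two sides at ωB97M-V/def2-TZVP//B3LYP-D3(BJ)/def2-SVP in the gas phase: path 2, -52.7 kcal/mol; path 3, -51.6 kcal/mol, and path 4, -51.5 kcal/mol, and path 1, -51.1 kcal/mol, about the same.

One doubt remains: what do the barriers look like at the level of the geometries? The calculation has a barrier on path 4 of 0.3 kcal/mol in electronic energy above the separated molecules at B3LYP-D3(BJ)/def2-SVP in the gas phase and a barrier on path 1 of 0.1 kcal/mol in electronic energy above the separated molecules at B3LYP-D3(BJ)/def2-SVP in the gas phase. Beside these stand a barrier on path 3 of 0.6 kcal/mol in electronic energy above the separated molecules at B3LYP-D3(BJ)/def2-SVP in the gas phase and a barrier on path 2 of -1.5 kcal/mol in electronic energy above the separated molecules at B3LYP-D3(BJ)/def2-SVP in the gas phase.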